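A: Start with the ring as drawn, `CN(C)[c:2]1o[n:5][c:7](C)[cH:3]1`. It is a five-membered ring holding one oxygen and one nitrogen next to each other. C2 carries the dimethylamino group and is bonded to the ring oxygen and to C3. C7 carries a methyl group and is bonded to N5 and to C3. C3 bears only a hydrogen.

B: And the product?

A: `CN(C)[C:2]12O[N:5]1[C:7](C)=[CH:3]2`. No drawn bond is given up. C2-N5 forms across the ring. That makes a three-membered ring of C2, the oxygen and N5, fused to a four-membered ring of C2, N5, C7 and C3.

B: What would one expect from the drawings alone?

A: The forecaster reasoned that the ring stabilization would be given up while two small rings are built. It reasoned that the product should therefore lie high above the reactant. From that the forecaster concluded that the transition state should look like the product. The forecaster pictured a single motion with no intermediate, so the path should have no separate sub-events. For the height, the forecaster thought that the amino group on C2 would soften the cost, and it reasoned that the barrier should come out below what such a closure would otherwise ask.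

B: Then let us walk the path. Conventions before anything else.

A: For the energies, what follows is electronic energy at B3LYP-D3(BJ)/def2-SVP in the gas phase wherever nothing else is named, with each barrier counted from the minimum at the reactant end of the path. For the bonding, charges are IAO charges and bond orders are Wiberg bond orders in the IAO basis.

B: Where do C2 and N5 stand near the start of the stretch?

A: The calculation gives a point there: at 9% of the stretch of the path in which the bonds change the electronic energy at B3LYP-D3(BJ)/def2-SVP in the gas phase is 74.9 kcal/mol above the minimum at the reactant end of the path, with C2-N5 at 1.95 Å (bond order 0.19).

B: Next I want the same pair of atoms close to the top of the profile.

A: There, at 48% of that stretch the energy is 79.1 kcal/mol, with C2-N5 at 1.76 Å (bond order 0.49).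

B: Where exactly is the saddle point?

A: By the calculation, the transition state lies at 45% of the stretch of the path in which the bonds change. On its position: the blind forecast that the transition state would be late does not hold: judged by how far the bond changes have come, the transition state is central.

B: And how does the new bond stand against that mark?

A: The calculation finds that C2-N5 is half changed at 46% of the stretch of the path in which the bonds change.

B: Does anything happen in separate episodes?

A: On the shape of the path: the blind forecast that the path would run in one stage holds: along the path the bonds change in one stage.

B: How high is the top, then?

A: The calculation gives a barrier of 79.2 kcal/mol in electronic energy above the minimum at the reactant end of the path at B3LYP-D3(BJ)/def2-SVP in the gas phase. A single-point refinement on the same geometry gives a barrier of 75.1 kcal/mol in electronic energy above the minimum at the reactant end of the path at ωB97M-V/def2-TZVP//B3LYP-D3(BJ)/def2-SVP in the gas phase.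

B: And the height against the drawing-board reasoning?

A: On the height: the blind forecast of 58.0 kcal/mol for the barrier in electronic energy above the minimum at the reactant end of the path at B3LYP-D3(BJ)/def2-SVP in the gas phase came out 21.2 kcal/mol too low.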